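`c1(OC)ccc2cc(ccc2c1)-c1cc(c[c:7]c1OC[CH:1]=[CH2:6])C=O`

The bonds to look at are C1-C7 and C6-C1, in this step: `c1(OC)ccc2cc(ccc2c1)-c1cc(c[c:7]c1OC[CH:1]=[CH2:6])C=O>>c12cc(-c3cc(C=O)c[c:7]4c3OC[C@H:1]4[CH2:6])ccc2cc(OC)cc1`. C1-C7 forms, nothing breaks outright, and C6-C1 becomes single.

Which atoms take part, and what stands next to them? In the reactant, C7 is the ring carbon with the unpaired electron, and it bears no hydrogen. Its neighbour in the ring carries the oxygen, the oxygen carries a methylene group, and that methylene is bonded to C1. C7 and C1 therefore belong to one molecule, joined through this tether. C1 bears one hydrogen, and C6 is the methylene end of the double bond. The formyl group and the methoxynaphthyl group each stand one ring carbon removed from C7. In the product, the unpaired electron sits on C6, outside the new ring. Read left to right, the step is a five-membered ring closure by an aryl radical onto an allyl group.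

How close are C7 and C1 in the transition state, and how far has the double bond changed there? The computed structure shows C1-C7 measuring 2.31 Å in the transition state and C6-C1 at 1.34 Å at the transition state. Beside these stand C6-C1 at 1.32 Å at the reactant end of the path and C6-C1 at 1.48 Å at the product end. The new ring bond measures C1-C7 at 1.52 Å at the product end.

How high is the barrier to this transition state? Here, the scale is gas-phase electronic energy, from the minimum on the reactant side. OrbMol v2 (a neural network potential) gave both geometries and energies. The calculation gives a 2.6 kcal/mol barrier for this closure. The path was traced from one starting conformer.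

Where does the step finish? It comes out with a -34.2 kcal/mol reaction energy between the path's two minima. The potential was fitted to ωB97M-V/def2-TZVPD.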